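We begin at the reactant end of the path, where the bicycle stands whole, and we write the full step on the board: `CC(C)(C)[C:3]1=[CH:11][C@H:1]2[C:6](=O)[O:4][C@@H:7]1[C:5](C(F)(F)F)=[CH:10]2>>O=[C:6]=[O:4].CC(C)(C)[c:3]1[cH:7][c:5](C(F)(F)F)[cH:10][cH:1][cH:11]1`. As drawn, from left to right, this step is a retro-Diels-Alder loss of carbon dioxide from the bicyclic adduct of a 2-pyrone and an alkyne.

Let us read the left side slowly, atom by atom. C1 and C7 are the two bridgeheads, and each carries one hydrogen. Three bridges run between them. One bridge runs from C1 through C11 to C3 and on to C7; C11 and C3 share a double bond, and C3 carries the tert-butyl group. A second bridge runs from C1 through C10 to C5 and on to C7; C10 and C5 share a double bond, and C5 carries the trifluoromethyl group. The third runs from C1 through C6 to O4 and on to C7, and C6 also holds a carbonyl oxygen, so this bridge is an ester group. The two all-carbon bridges and the bridgeheads make up a six-membered ring.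

Now the right side. C6 and O4 leave with the carbonyl oxygen as carbon dioxide. The six-membered ring remains as a benzene ring, with C7 standing between the carbon that bears the tert-butyl group and the carbon that bears the trifluoromethyl group.

As drawn, two bonds break, C1-C6 and C7-O4. These are the bonds we track, by length and by bond order, and the charges are IAO charges and the bond orders are of Wiberg's kind, in the IAO basis. Around them, C7-C3 and C1-C10 gain double-bond character in the ring, and O4-C6 gains double-bond character in the departing carbon dioxide.

We need one convention for the heights on this board: unless something else is named, an energy here is an electronic energy at B3LYP-D3(BJ)/def2-SVP in the gas phase, and a barrier is counted from the minimum at the reactant end of the path.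

Now to C1-C6 and C7-O4 on the climb. At 24% of the stretch of the path in which the bonds change the electronic energy at B3LYP-D3(BJ)/def2-SVP in the gas phase is 14.5 kcal/mol above the minimum at the reactant end of the path, with C1-C6 at 1.68 Å (bond order 0.75), C7-O4 at 1.81 Å (0.62).

Where does the transition state lie? The transition state comes at 36% of the stretch of the path in which the bonds change.

How far have the two breaking bonds come there? The two breaking bonds have made 40% of their change in bond order at the transition state, on average: by that measure (under 40% early, over 60% late) it is central; where it lies on the way, in per cent of the stretch, is another measure.

And how high is that saddle point? In the calculation, it carries a 16.6 kcal/mol barrier in electronic energy above the minimum at the reactant end of the path at B3LYP-D3(BJ)/def2-SVP in the gas phase. Beside it stands a 21.0 kcal/mol barrier in electronic energy above the minimum at the reactant end of the path at ωB97M-V/def2-TZVP//B3LYP-D3(BJ)/def2-SVP in the gas phase.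

Beyond the saddle point we turn once more to C1-C6 and C7-O4. At 48% of the stretch of the path in which the bonds change the electronic energy at B3LYP-D3(BJ)/def2-SVP in the gas phase is 14.3 kcal/mol above the minimum at the reactant end of the path, with C1-C6 at 1.88 Å (bond order 0.47), C7-O4 at 2.02 Å (0.29).

The point at 48% of that stretch is not the path's end: its energy stands 64.3 kcal/mol above the minimum at the product end of the path. For the whole step, the calculation gives a -50.0 kcal/mol reaction energy in electronic energy between the minima at the two ends of the path at B3LYP-D3(BJ)/def2-SVP in the gas phase.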